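What barrier does this step have in two kinds of calculation, and what allowance does a next step of its kind need?

Let us begin with the groups on the drawing: `CC/[CH:7]=[N+:4](/C)[CH2-:1].C[CH:3]=[CH2:6]>>CC[C@H:7]1[N:4](C)[CH2:1][CH2:6][C@@H:3]1C`. The step drawn here, read from left to right, is a 1,3-dipolar cycloaddition of an azomethine ylide to an alkene.

Take the ylide. It is a chain of three heavy atoms, C7, N4 and C1. C7 carries an ethyl group and one hydrogen, and a double bond joins it to N4. N4 carries a methyl group and the formal positive charge. C1 is a methylene end with the formal negative charge, and a single bond joins it to N4. The two ends of this chain, C7 and C1, are the carbons that take up new partners.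

The alkene is propene, and its double bond runs between C3 and C6. C3 carries a methyl group and one hydrogen. C6 is a methylene end with two hydrogens.

The drawing pairs the ends in one way: C7 meets C3, the two carbons that carry a carbon group, and C1 meets C6, the two methylene ends. Two bonds form, C7-C3 and C1-C6. C7-N4 drops to a single bond, and C3-C6 drops to a single bond. At the saddle point the reacting atoms form a ring of five atoms, and the shape of this transition state is endo.

The product is a pyrrolidine with N4 as its ring nitrogen and no formal charges. On neighbouring ring carbons, C7 now bears the ethyl group and C3 the methyl group, and N4 bears its methyl group.

Geometries from B3LYP-D3(BJ)/def2-SVP; on them electronic energies in the gas phase, barriers from the complex of the two partners. A complex of the two molecules lies 4.7 kcal/mol below them at B3LYP-D3(BJ)/def2-SVP, and the saddle point 0.7 kcal/mol below them: counted from the separated molecules the barrier would be negative, so the barriers here count from the complex. Keep basis-set superposition in mind: with a double-zeta basis, partners that sit close use each other's basis functions, so the complex and the saddle point both come out a few kcal/mol too low relative to the separated molecules. 4.0 kcal/mol at B3LYP-D3(BJ)/def2-SVP, 5.7 kcal/mol at ωB97M-V/def2-TZVP: this step's barrier moves by +1.7 kcal/mol between the two. That move has a median of +1.5 kcal/mol in its class (308 steps computed alike) and runs from +0.4 kcal/mol to +2.5 kcal/mol in eight of ten: this step lies inside that span. A next step of this class computed alike: its barrier at B3LYP-D3(BJ)/def2-SVP plus the class's median, give or take 1.1 kcal/mol, is what to expect at ωB97M-V/def2-TZVP: it held in eight of ten or more of these steps. This step's own sum, 5.5 kcal/mol, misses its barrier at ωB97M-V/def2-TZVP by 0.2 kcal/mol: within the allowance; taken as it is, the barrier at B3LYP-D3(BJ)/def2-SVP misses that at ωB97M-V/def2-TZVP by 1.7 kcal/mol; this step is one of the 308 steps counted.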